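Here is the step we will talk through today: `c1ccc([C:2]2=[CH:1][C:6](=[O:3])[C:4](=[O:8])[O:5]2)c(C2CC2)c1>>c1ccc([C:2]([CH:1]=[C:6]=[O:3])=[O:5])c(C2CC2)c1.[C-:4]#[O+:8]`. The forecaster pictured C4 departing with O8 as both of its ring bonds would break at once. As drawn, from left to right, this step is a loss of carbon monoxide from a furan-2,3-dione to an alpha-oxoketene.

Look at the left side with me. The reactant has a five-membered ring. C4 sits between O5 and C6 and carries O8, and C2 carries the aryl ring with its ortho cyclopropyl group. Two bonds break as drawn: O5-C4 and C4-C6. On the right you see O5 as a carbonyl oxygen on C2, and C6 as the middle carbon of the ketene, while C1-C2 has gone from double to single and C4-O8 from double to triple.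

What would you make of the two breaking bonds from the drawing alone? The forecaster reasoned that C4-C6 should be the weakest link in the ring, with two electron-poor carbonyl carbons at its ends. It reasoned that O5-C4 would stretch less because the leaving carbon should keep some ester-like bonding to O5 until the carbon monoxide was nearly free. And the barrier? The forecaster expected the main cost to be the loss of ring bonding and the reorganisation of the pi electrons. The aryl group on C2 should ease this slightly. How would the transition state look? The forecaster judged it central because both bonds should be partly broken and the ketene only partly developed.

Now turn to the calculation, and start with the geometry. The optimised saddle point has a single imaginary frequency of 270i cm-1. Take the carbon-oxygen bond, with O5-C4 measuring 1.39 Å at the reactant end of the path. The transition state has O5-C4 measuring 2.06 Å at the transition state. The forecast of 1.85 Å for O5-C4 was 0.21 Å too short.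

Next comes the carbon-carbon bond, with C4-C6 measuring 1.56 Å at the reactant end of the path. At the transition state you find C4-C6 measuring 2.08 Å at the transition state. The forecast of 2.05 Å for C4-C6 was 0.03 Å too short, which counts as a hit. What does the imaginary mode do with these two bonds? C4-C6 makes up 64% of the stretching of the two breaking bonds in the imaginary mode.

Let us leave lengths and look at the electrons. The bond orders are of Wiberg's kind, in the IAO basis and the charges are IAO charges, at B3LYP-D3(BJ)/def2-SVP. Around the leaving carbon, the bond order of C4-C6 at the transition state, 0.36, is larger than that of O5-C4, 0.26. The leaving fragment shows a bond order of 2.38 for C4-O8 at the transition state. In the chain that stays behind, the transition state has a bond order of 1.55 for O5-C2, a bond order of 1.44 for C6-C1 and a bond order of 1.20 for C1-C2. Look at C4 as well: the reactant end of the path carries 0.47 e on C4 at the reactant end of the path, and the transition state carries 0.27 e on C4 at the transition state.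

What of the path as a whole? Along the path the bonds change in one stage, and along the path O5-C4 changes before C4-C6. So how far has each bond come? O5-C4 stands at 75% of its change in bond order at the transition state, and C4-C6 stands at 59% of its change in bond order. On average the two breaking bonds stand at 67% of their change in bond order. The blind forecast that the transition state would be central does not hold: the saddle point is late.

That leaves the energies. Unless something else is named, an energy here is an electronic energy at B3LYP-D3(BJ)/def2-TZVP on geometries from B3LYP-D3(BJ)/def2-SVP in the gas phase, and a barrier is counted from the reactant at its lowest located minimum. Between the two sides of the equation lies a reaction energy of 16.7 kcal/mol in electronic energy between the separate, relaxed molecules of the two sides at B3LYP-D3(BJ)/def2-TZVP//B3LYP-D3(BJ)/def2-SVP in the gas phase. For the climb to the saddle point, the calculation finds a barrier in electronic energy above the reactant at its lowest located minimum at B3LYP-D3(BJ)/def2-TZVP//B3LYP-D3(BJ)/def2-SVP in the gas phase that comes to 26.0 kcal/mol. The blind forecast of 32.0 kcal/mol for the barrier in electronic energy above the reactant at its lowest located minimum at B3LYP-D3(BJ)/def2-TZVP//B3LYP-D3(BJ)/def2-SVP in the gas phase was 6.0 kcal/mol too high.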